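How far along its path does the saddle point lie in the step `CO[CH:6]=[C:1]=O.CC(Cl)=[C:7]=[O:9]>>CO[C@H:6]1[C:1](=O)[O:9]/[C:7]1=C(\C)Cl`, and how does that stand among the steps of its class?

Start with the bonds that have to be made and changed. Two new bonds form, C6-C7 and C1-O9. Two bonds drawn double in the reactants are single in the product: C6-C1 drops to a single bond, and C7-O9 drops to a single bond. Nothing is drawn as breaking outright, and both of those atom pairs stay joined.

As drawn, from left to right, this step is a [2+2] cycloaddition of two ketenes to a 4-alkylidene beta-lactone (the diketene type).

Now take the molecules one at a time. The methoxy ketene, `CO[CH:6]=[C:1]=O`, has C1 as its central carbon, double-bonded to C6 on one side and to an oxygen on the other. C6 is its terminal carbon, and it carries a methoxy group and one hydrogen. The other ketene, `CC(Cl)=[C:7]=[O:9]`, has C7 as its central carbon, double-bonded to O9 on one side and on the other to an unlabelled terminal carbon. That terminal carbon carries a methyl group and a chlorine atom.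

The two partners therefore offer different double bonds. The methoxy ketene reacts through its carbon-carbon double bond, C6 and C1, and the other ketene through its carbon-oxygen double bond, C7 and O9. Two double bonds stay as drawn on both sides: the one from C1 to its oxygen, and the one from C7 to the carbon bearing methyl and chlorine.

Now walk round the product, `CO[C@H:6]1[C:1](=O)[O:9]/[C:7]1=C(\C)Cl`. C6, C1, O9 and C7 make up a four-membered ring. C6 is bonded to C1 and C7, keeps its methoxy group and its hydrogen, and is drawn as a stereocentre. C1 is a carbonyl carbon bonded to the ring oxygen O9, and O9 links C1 to C7. C7 carries a double bond out of the ring to the carbon bearing methyl and chlorine. So the methoxy group stands directly on the reacting atom C6, while the methyl group and the chlorine stand on the carbon next to the reacting atom C7.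

How far a bond has come means the share that it has made of its change in Wiberg bond order between the path's two ends; energies are electronic, at B3LYP-D3(BJ)/def2-SVP, in the gas phase, counted from the complex of the two partners. The step has a barrier of 12.6 kcal/mol and a reaction energy of -39.8 kcal/mol. The saddle point has C6-C7 at 2.10 Å (bond order 0.32) and C1-O9 at 2.31 Å (bond order 0.13). 23%: so far, on the mean, the two forming bonds have come at the saddle point; over 251 steps of the class, computed alike, the median is 33%, and the middle eight tenths run from 26% to 44%: this step lies under the lower end of that span. Halved at the median of their reaction energies, -30.8 kcal/mol, these steps show a median of 28% at the saddle points of the more downhill half and of 39% in the other half: in this class the bonds have come less far at the saddle points of the more downhill steps; this step is of the more downhill half. Taken class by class, 87 classes computed alike: the classes' saddle points lie at a median of 27% in the third with the most downhill median reaction energies (-107.9 kcal/mol to -31.5 kcal/mol), 39% in the middle third, 51% in the third at the uphill end (-9.5 kcal/mol to +39.7 kcal/mol); this step's class, at -30.8 kcal/mol, belongs to the middle third; for related steps textbooks know this direction, the more downhill the earlier the saddle point, as the Hammond postulate. Over the steps of this step's class the bond in C6-C7's place is the further along at the saddle point in 97 of every 100, the one in C1-O9's place in 0; in 3 the two are level or no call can be made; in this step C6-C7 is the further along.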